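What can be trusted before any number arrives? The structures, so they come first. The step as drawn is `COC(OC)[CH2:9][C:8](C)(C)[Se@@:1](C)=[O:6]>>COC(OC)[CH:9]=[C:8](C)C.C[Se:1][OH:6]`. Se1 carries a methyl group and O6, and it is bonded to C8. C8 bears two methyl groups. Its neighbour C9 carries H9 and is joined to a carbon bearing two methoxy groups. The H9-C9 bond breaks and the H9-O6 bond forms. The C8-Se1 bond breaks, Se1-O6 drops to a single bond, and C9-C8 rises to a double bond. The step drawn here, read from left to right, is a selenoxide syn elimination.

What might the structures alone promise? One would expect a carbon-selenium bond on a carbon bearing two methyl groups to be weak. Those two methyl groups should stabilise the new alkene. The carbon with its two oxygens should make H9 somewhat more acidic. The forecaster reasoned that O6 would take H9 as a proton. The forecaster concluded that these features should ease the step. For the overall energy, the forecaster reasoned that a weak C8-Se1 bond and the H9-C9 bond would be traded for a strong H9-O6 bond and a pi bond between C9 and C8. It expected one molecule to become two and the electronic energy to drop clearly.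

A number needs its terms stated first. Energies are given in electronic energy at ωB97M-V/def2-TZVP//B3LYP-D3(BJ)/def2-SVP in the gas phase and a barrier is counted from the reactant at its lowest located minimum, unless something else is named. How high, then, is the saddle point? The calculation gives a 25.1 kcal/mol barrier at ωB97M-V/def2-TZVP//B3LYP-D3(BJ)/def2-SVP in the gas phase, in electronic energy, above the reactant at its lowest located minimum. The blind forecast of 20.0 kcal/mol for the barrier in electronic energy above the reactant at its lowest located minimum at ωB97M-V/def2-TZVP//B3LYP-D3(BJ)/def2-SVP in the gas phase came out 5.1 kcal/mol too low.

Is that bare figure the whole answer? The first correction brings a 21.6 kcal/mol barrier at ωB97M-V/def2-TZVP//B3LYP-D3(BJ)/def2-SVP in the gas phase, in electronic energy with zero-point energy, above the reactant at its lowest located minimum. The next kind of energy brings a 21.6 kcal/mol barrier at ωB97M-V/def2-TZVP//B3LYP-D3(BJ)/def2-SVP in the gas phase, in enthalpy, above the reactant at its lowest located minimum. The free energy of activation is the difference in free energy between the saddle point and the reactant, the quantity that enters a rate expression. For this step the calculation arrives at a 21.0 kcal/mol barrier at ωB97M-V/def2-TZVP//B3LYP-D3(BJ)/def2-SVP in the gas phase, in free energy (harmonic, 1 atm), above the reactant at its lowest located minimum. How much depends on the handling of the low modes? The answer is a 21.2 kcal/mol barrier at ωB97M-V/def2-TZVP//B3LYP-D3(BJ)/def2-SVP in the gas phase, in free energy (low modes after Grimme, 1 atm), above the reactant at its lowest located minimum. And what does the standard state do? The two counts read a 21.0 kcal/mol barrier at ωB97M-V/def2-TZVP//B3LYP-D3(BJ)/def2-SVP in the gas phase, in free energy (harmonic, 1 M), above the reactant at its lowest located minimum and a 21.2 kcal/mol barrier at ωB97M-V/def2-TZVP//B3LYP-D3(BJ)/def2-SVP in the gas phase, in free energy (low modes after Grimme, 1 M), above the reactant at its lowest located minimum.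

Is the starting point of the count fixed? A second one exists, and from it the same saddle point carries a 23.4 kcal/mol barrier at ωB97M-V/def2-TZVP//B3LYP-D3(BJ)/def2-SVP in the gas phase, in electronic energy, above the minimum at the reactant end of the path.

Where does the step lead? The path ends at a reaction energy of -8.7 kcal/mol at ωB97M-V/def2-TZVP//B3LYP-D3(BJ)/def2-SVP in the gas phase, in electronic energy, between the minima at the two ends of the path. The calculation also holds a reaction energy of -12.4 kcal/mol at B3LYP-D3(BJ)/def2-SVP in the gas phase, in electronic energy, between the minima at the two ends of the path. The full separation yields a reaction energy of 2.2 kcal/mol at ωB97M-V/def2-TZVP//B3LYP-D3(BJ)/def2-SVP in the gas phase, in electronic energy, between the separate, relaxed molecules of the two sides. The blind forecast of -15.0 kcal/mol for the reaction energy in electronic energy between the separate, relaxed molecules of the two sides at ωB97M-V/def2-TZVP//B3LYP-D3(BJ)/def2-SVP in the gas phase came out 17.2 kcal/mol too low.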